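In `O=CC[N:5]1C[CH2:4]1>>O=CC[NH+:5]1C[CH-:4]1` the bond N5-H4 has to be made and the bond C4-H4 has to be broken. The steps of one class all share one pattern of changing bonds between the same elements; in this step a hydrogen-nitrogen bond forms and a carbon-hydrogen bond breaks; the members are steps that start from one molecule, taken from two public data sets and computed anew. The class takes in which changing bonds share an atom and leaves out all else in a structure; in size the members go up to 9 non-hydrogen atoms. The reactant is a neutral aziridine: a three-membered ring of N5, C4 and one further carbon, which is a methylene group. N5 carries no hydrogen, and its three bonds go to C4, to the ring methylene and to a side chain outside the ring. That side chain is a methylene group joined to an aldehyde group, which places the carbonyl carbon two bonds from N5. C4 is also a ring methylene carbon; it bears H4 and a second hydrogen, and it is bonded directly to N5. H4 is the one atom shared by the two changing bonds, and it passes between these two neighbouring ring atoms. In the product, N5 bears the former H4 on a new fourth bond and has a formal positive charge. C4 now bears a single hydrogen and has a formal negative charge. The two opposite charges stand on adjacent atoms of a molecule that is neutral overall, an ylide. Geometries from B3LYP-D3(BJ)/def2-SVP; on them electronic energies in the gas phase, barriers from the minimum at the reactant end of the path. From B3LYP-D3(BJ)/def2-SVP to ωB97M-V/def2-TZVP this step's barrier goes from 69.6 kcal/mol to 68.8 kcal/mol: by -0.8 kcal/mol. Its class, 223 steps computed alike, has a median of -0.8 kcal/mol for that change, with eight of ten from -2.2 kcal/mol to +1.9 kcal/mol: this step lies inside that span. The class's median move, -0.8 kcal/mol, is smaller than the allowance, so it is the allowance that counts; for a next step of this class computed alike, add the class's median to its barrier at B3LYP-D3(BJ)/def2-SVP and allow 2.7 kcal/mol either way for the barrier at ωB97M-V/def2-TZVP: it held in eight of ten or more of these steps. If nothing is added, this step's barrier at B3LYP-D3(BJ)/def2-SVP is 0.8 kcal/mol off the one at ωB97M-V/def2-TZVP; once the median is added the distance is 0.0 kcal/mol (the sum: 68.8 kcal/mol): within the allowance. This step is itself among the 223 steps counted.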